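Here is today's problem. Take the rearrangement `[H]/[N:9]=[CH:1]\C[NH:8][CH:2]=O>>O=[CH:2][NH:9][CH:1]1C[NH:8]1`. Energies are given in electronic energy at B3LYP-D3/TZVP in the gas phase, unless something else is named, and a barrier is counted from the reactant as the data set optimised it on its own. The energies are the RGD1 data set's own, at B3LYP-D3/TZVP; the set assigned the saddle point to this reaction with a trained classifier and reports no path followed from it at a DFT level; bond orders and charges are ours, at B3LYP-D3(BJ)/def2-SVP on the data set's geometries. You are asked two things: how high is the barrier, and where does the transition state stand between the two sides?

Begin with the drawing of the reactant. You see a chain in which the imine carbon C1 carries a double bond to N9, and one methylene group separates C1 from the amide nitrogen N8. N8 in turn holds the formyl carbon C2. Now look at the product. The formyl group sits on N9, and N8 is a member of a three-membered ring with C1 and the methylene carbon.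

Which bonds change, then? N8-C1 forms, and with it the small ring closes. C2-N9 forms. N8-C2 breaks. C1-N9, drawn double in the reactant, drops to a single bond in the product. Which atoms take part? Only four: C1, N9, C2 and N8, and at the transition state they make a four-membered ring.

What do the distances in that ring look like? The calculation gives N8-C1 at 1.71 Å and C2-N9 at 1.75 Å and N8-C2 at 1.70 Å at the transition state.

How far has each bond come? You need a yardstick here: the charges are IAO charges and the bond orders are of Wiberg's kind, in the IAO basis, at B3LYP-D3(BJ)/def2-SVP on the data set's geometries. For the ring-closing bond the calculation gives that N8-C1 stands at 62% of its change in bond order at the transition state. For the two bonds that hand over the formyl group, C2-N9 stands at 49% of its change in bond order, and N8-C2 stands at 48% of its change in bond order. On that pair the calculation finds that C2-N9 and N8-C2 are about equally far along at the transition state. And the imine bond? The calculation gives a C1-N9 bond order of 1.29 at the transition state.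

Where does that place the saddle point? On average, the three forming and breaking bonds have made 53% of their change in bond order on average, and by the calculation's own classing the saddle point is central.

Now the energies. How high is the climb? The calculation gives a barrier of 71.6 kcal/mol in electronic energy at B3LYP-D3/TZVP in the gas phase (above the reactant as the data set optimised it on its own). How do the two sides compare? The calculation gives a reaction energy of 17.1 kcal/mol in electronic energy at B3LYP-D3/TZVP in the gas phase (between the molecules of the two sides, each as the data set optimised it on its own). And for the way back? There the calculation gives a reverse barrier of 54.5 kcal/mol in electronic energy at B3LYP-D3/TZVP in the gas phase (above the product as the data set optimised it on its own).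

In short: a barrier of 71.6 kcal/mol in electronic energy at B3LYP-D3/TZVP in the gas phase (above the reactant as the data set optimised it on its own); a central transition state.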